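The forecaster could see the drawn reaction, the bonds that change, the level and the medium, but it could see no computed energy, length or bond order. The step as drawn is `CC(=O)O/[C:6](=[CH:4]\CCC[CH:8]=[CH2:1])[CH:5]=[CH2:3]>>CC(=O)O[C:6]1=[CH:5][CH2:3][CH2:1][C@H:8]2CCC[C@@H:4]21`. As drawn, from left to right, this step is an intramolecular Diels-Alder reaction.

The structures can be read atom by atom. C3 is a terminal methylene carbon, double-bonded to C5, and C5 is joined by a single bond to C6. C6 carries an acetoxy group through its oxygen and is double-bonded to C4. From C4 a chain of three methylene carbons runs to C8, and C8 is double-bonded to the terminal methylene carbon C1. Two bonds form, C4-C8 and C3-C1. C4-C8 closes a five-membered ring made of C4, the three methylene carbons and C8. C3-C1 closes a six-membered ring made of C6, C5, C3, C1, C8 and C4. The two rings share C4-C8, and on this path that ring fusion is trans. In the drawn product, C6-C5 rises to a double bond, while C4-C6, C5-C3 and C8-C1 each drop to a single bond. The acetoxy group stays on C6.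

The forecaster reasoned that the oxygen on C6 would act as a donor and push electron density toward C4. It concluded that C4 should be the more nucleophilic end of the diene. The forecaster argued that the short tether would pull the same way. It expected C4-C8 to be short and C3-C1 to be long at the saddle point. The forecaster judged that the dienophile lacked an activating group and that the donor and the tether would help the barrier only slightly. It expected the trans ring fusion to cost some energy as well. The forecaster concluded from its two distances that the transition state would be central.

Now the energies. The level is ωB97M-V/def2-TZVP//B3LYP-D3(BJ)/def2-SVP in the gas phase and the energies are given in electronic energy, unless something else is named; a barrier is counted from the reactant at its lowest located minimum. Between the two ends of the step the calculation places a -35.6 kcal/mol reaction energy in electronic energy between the separate, relaxed molecules of the two sides at ωB97M-V/def2-TZVP//B3LYP-D3(BJ)/def2-SVP in the gas phase. The climb to the saddle point comes out as a 29.1 kcal/mol barrier in electronic energy above the reactant at its lowest located minimum at ωB97M-V/def2-TZVP//B3LYP-D3(BJ)/def2-SVP in the gas phase. The blind forecast of 28.0 kcal/mol for the barrier in electronic energy above the reactant at its lowest located minimum at ωB97M-V/def2-TZVP//B3LYP-D3(BJ)/def2-SVP in the gas phase was 1.1 kcal/mol too low, which counts as a hit.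

The geometry of the saddle point comes next. Take the bond that closes the five-membered ring. The optimised structure has C4-C8 at 2.23 Å at the transition state. The forecast of 2.12 Å for C4-C8 was 0.11 Å too short, which counts as a hit. Now the bond that closes the six-membered ring. Here the structure has C3-C1 at 2.24 Å. The forecast of 2.50 Å for C3-C1 was 0.26 Å too long. The closed rings carry C4-C8 at 1.53 Å at the product end of the path and C3-C1 at 1.54 Å.

The motion across the saddle point is one vibration, and the structure has a single imaginary frequency of 506i cm-1. Of the stretching of the two forming bonds in the imaginary mode, C3-C1 makes up 59%. The path runs in one stage.

The bonding itself needs a definition: the charges are IAO charges and the bond orders are of Wiberg's kind, in the IAO basis, at B3LYP-D3(BJ)/def2-SVP. How far have the bonds come at the saddle point? The forming pair shows a C4-C8 bond order of 0.34 at the transition state and a C3-C1 bond order of 0.39. In the diene the calculation has a C6-C5 bond order of 1.35 and a C4-C6 bond order of 1.45. The remaining two bonds stand at a C5-C3 bond order of 1.51 and a C8-C1 bond order of 1.52. C3-C1 and C4-C8 are about equally far along at the transition state. Measured against the whole path, C4-C8 stands at 35% of its change in bond order at the transition state, and C3-C1 stands at 38% of its change in bond order. The two forming bonds have made 36% of their change in bond order on average. The blind forecast that the transition state would be central does not hold: this is an early transition state.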